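Which atoms react in this step, and what should I allow for in its barrier? Let us take the two molecules as drawn and look at what sits on the reacting atoms: `CC(=O)[N-:9]/[N+:4](C)=[N:3]/C.FC(F)(F)[C:5]#[CH:8]>>CC(=O)[N:9]1[N:4](C)[N:3](C)[C:5](C(F)(F)F)=[CH:8]1`. As drawn, from left to right, this step is a 1,3-dipolar cycloaddition of an azimine to an alkyne.

The azimine is an open chain of three nitrogens: N9, N4 and N3. N9, at one end, carries the acetyl group, attached through its carbonyl carbon, and the formal negative charge; its bond to the middle nitrogen is drawn single. N4, in the middle, carries a methyl group and the formal positive charge. N3, at the other end, carries a second methyl group and is joined to N4 by a double bond.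

The alkyne has C5 and C8 as the two carbons of its triple bond. C5 carries the trifluoromethyl group. C8 is the terminal carbon and carries one hydrogen.

Now pair the ends. The two ends of the nitrogen chain meet the two alkyne carbons: N3 meets C5, the carbon with the trifluoromethyl group, and N9 meets C8, the carbon with the hydrogen. Two bonds form, N3-C5 and N9-C8. In the same step N3-N4 drops to a single bond, and C5-C8 drops from a triple to a double bond.

The product is a five-membered ring of three nitrogens and two carbons, and its formal charges are gone. All three nitrogens now carry three single bonds each, and the one double bond of the ring lies between C5 and C8.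

Barriers from the separated molecules, in electronic energy, in the gas phase, on geometries optimised at B3LYP-D3(BJ)/def2-SVP. From B3LYP-D3(BJ)/def2-SVP to B3LYP-D3(BJ)/def2-TZVP this step's barrier goes from 2.0 kcal/mol to 7.8 kcal/mol: by +5.8 kcal/mol. The 255 steps of its class computed alike show +5.2 kcal/mol in the median for that change, eight of ten between +3.7 kcal/mol and +6.3 kcal/mol: this step lies inside that span. In eight of ten or more of these steps the class's median, added to the barrier at B3LYP-D3(BJ)/def2-SVP, gave the barrier at B3LYP-D3(BJ)/def2-TZVP to within 1.5 kcal/mol: on a next step of the class computed alike allow for that much. For this step too the sum came within the allowance: 7.2 kcal/mol, 0.6 kcal/mol from its barrier at B3LYP-D3(BJ)/def2-TZVP.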